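Start with the groups on the reacting atoms, as you can read them off the drawing: `CS/[CH:4]=[CH:8]/[C:6](C)=[CH2:9].N#C[C:1]#[CH:3]>>CS[C@@H:4]1[CH:8]=[C:6](C)[CH2:9][CH:3]=[C:1]1C#N`. The step drawn here, read from left to right, is a Diels-Alder reaction with an alkyne as the dienophile.

What sits on the reacting atoms of the diene? Its four carbons run C4, C8, C6, C9. C4, at one end, bears a methylthio group, joined through sulfur, and one hydrogen. C8 bears one hydrogen. C6 bears a methyl group. C9, at the other end, is a methylene end with its two hydrogens and no other group. And the alkyne? Its two reacting atoms, C1 and C3, are joined by the triple bond. C1 bears a cyano group, and C3 bears one hydrogen.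

Which bonds change? Two bonds form. The new bond C9-C3 joins the methylene end of the diene to the hydrogen-bearing carbon of the alkyne, and the new bond C4-C1 joins the sulfur-bearing carbon to the cyano-bearing carbon. Within the diene, C6-C8 rises to a double bond, while C9-C6 and C8-C4 each drop to a single bond. In the alkyne, C3-C1 drops from a triple bond to a double bond. At the saddle point, the reacting atoms form a ring of six atoms.

What is new in the product? It has a ring of six carbon atoms. C4 is now a saturated ring carbon with its methylthio group and hydrogen, drawn with a defined configuration. C9 is a ring methylene between C6 and C3. C6 bears the methyl group and C1 the cyano group, each now on a ring double bond.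

Gas phase, electronic energies, barriers from the separated molecules; the geometries come from B3LYP-D3(BJ)/def2-SVP. From B3LYP-D3(BJ)/def2-SVP to ωB97M-V/def2-TZVP this step's barrier goes from 7.2 kcal/mol to 16.7 kcal/mol: by +9.5 kcal/mol. Its class, 78 steps computed alike, has a median of +5.5 kcal/mol for that change, with eight of ten from +3.9 kcal/mol to +7.8 kcal/mol: this step lies over the upper end of that span. In eight of ten or more of these steps the class's median, added to the barrier at B3LYP-D3(BJ)/def2-SVP, gave the barrier at ωB97M-V/def2-TZVP to within 2.3 kcal/mol: on a next step of the class computed alike allow for that much. For this step the sum did not come within the allowance: 12.7 kcal/mol, 4.0 kcal/mol from its barrier at ωB97M-V/def2-TZVP.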